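What can I read off this step from its structures alone, before anyone hands me a number?

Take the reacting atoms one at a time in the step as drawn, `C[C:7]#[C:9]C.c1ccc2c(c1)O[B:8]([Br:4])O2>>C/[C:7](=[C:9](\C)[Br:4])[B:8]1Oc2ccccc2O1`. C7 and C9 are the two carbons of a triple bond, and each of them carries one methyl group. B8 carries Br4 and two oxygen atoms. As drawn, from left to right, this step is a haloboration of an alkyne, boron and the halogen adding to one side over four centres.

Look at the two molecules on the left side in turn. The first is a chain of four carbons with the triple bond at its middle. The second is a five-membered ring of one boron, two oxygens and two carbons, and those two carbons are shared with a benzene ring. On the right side there is one molecule, which holds all the atoms of both. Two bonds are new there: C7-B8 forms, and C9-Br4 forms. One is gone: B8-Br4 breaks. C7-C9, drawn triple on the left, is drawn double on the right. C7 now bears a methyl group and boron, C9 a methyl group and bromine. The double bond as drawn has its two methyl groups cis to each other, and that places B8 and Br4 cis as well.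

A reaction energy here is the product side's energy less the reactant side's, taken between the separate, relaxed molecules of the two sides; in this class two molecules become one; the level is B3LYP-D3(BJ)/def2-SVP in the gas phase, for geometries and harmonic frequencies too; each species counts as an ideal gas at 1 atm, 298.15 K. For this step the calculation gives a reaction energy of -19.9 kcal/mol in electronic energy and of -5.9 kcal/mol in free energy: its correction is +14.0 kcal/mol. The entropy term alone comes to +11.9 kcal/mol: the product is one molecule where two moved and turned freely, and that motion is now vibration; the rest of the correction, +2.1 kcal/mol, is zero-point energy and thermal enthalpy. Across all classes, over 22,021 computed steps in which two molecules become one (none larger than 28 non-hydrogen atoms), the middle one of the corrections is +18.1 kcal/mol; four in five stay between +16.1 kcal/mol and +19.7 kcal/mol; without a class to go by, the estimate is the electronic reaction energy plus 18.1 kcal/mol, give or take 2.0 kcal/mol. That count is mostly of cycloadditions, though, and a whole class of any kind can lie outside its margin, often at about 15 kcal/mol. The 62 steps counted for this class have their median correction at +13.7 kcal/mol, and four in five of the corrections lie between +12.6 kcal/mol and +14.6 kcal/mol; this step lies inside that range. The finer rule puts the reaction energy in free energy of a further step of the class at its electronic reaction energy plus 13.7 kcal/mol, margin 1.1 kcal/mol, that range's farthest reach from its median; the margins told here describe the correction's spread, not the reaction energy's accuracy. This step by the coarser rule: -1.8 kcal/mol, against -5.9 kcal/mol from the calculation, a gap of 4.1 kcal/mol, outside that rule's margin of 2.0 kcal/mol. By the class's median, -19.9 kcal/mol plus 13.7 kcal/mol, the estimate for this step is -6.2 kcal/mol: a gap of 0.3 kcal/mol to the computed -5.9 kcal/mol, inside the class's margin of 1.1 kcal/mol; on this step the class's rule is the closer of the two.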